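The forecaster saw the structures and the bonds that change, and it saw no number of the calculation. That is what a synthetic chemist has on the page at the start, a drawn scheme and a pencil. The step as drawn is `C[SiH:1](C)[CH2:3][C:6](c1ccc(C=O)cc1)=[O:8]>>C[SiH:1](C)[O:8][C:6](c1ccc(C=O)cc1)=[CH2:3]`. As drawn, from left to right, this step is a 1,3-shift of a silyl group from carbon to oxygen.

On the left, Si1 carries two methyl groups and a hydrogen and is bonded to the methylene carbon C3. C3 is joined to the carbonyl carbon C6, and O8 is the carbonyl oxygen on C6. C6 also holds the benzene ring, which has a formyl group at the opposite position. On the right, Si1 is bonded to O8, and C3 is a methylene end double bonded to C6. The formyl group is the same on both sides. As drawn, the Si1-O8 bond forms and the Si1-C3 bond breaks. In the same step, C3-C6 rises to a double bond and C6-O8 drops to a single bond.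

From these structures the forecaster pictured a single shift with silicon bonded to C3 and O8 at once at the saddle point. It reasoned that the strong silicon-oxygen bond should make the step give off energy. The forecaster expected the formyl group to ease the barrier somewhat by taking up negative charge on the carbon-oxygen part. It expected the small silyl group with its hydrogen to help as well. It judged that closing a small cycle and breaking a silicon-carbon bond would cost a great deal, and it guessed a figure for the barrier from that balance. The forecaster thought that both partial bonds would be stretched at the saddle point, and it guessed a length for each. A step that gives off energy should have a saddle point near the reactant. The forecaster argued that the cyclic arrangement would push the new bond onward. It concluded that the transition state would be central.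

Now for what the calculation says, beginning with energy. For all that comes next, unless something else is named, an energy here is an electronic energy at ωB97M-V/def2-TZVP on geometries from B3LYP-D3(BJ)/def2-SVP in the gas phase, and a barrier is counted from the reactant at its lowest located minimum. Overall the step has a reaction energy in electronic energy between the separate, relaxed molecules of the two sides at ωB97M-V/def2-TZVP//B3LYP-D3(BJ)/def2-SVP in the gas phase that comes to -9.2 kcal/mol.

Now the height of the climb. The calculation gives a barrier in electronic energy above the reactant at its lowest located minimum at ωB97M-V/def2-TZVP//B3LYP-D3(BJ)/def2-SVP in the gas phase that comes to 29.8 kcal/mol. The blind forecast of 30.0 kcal/mol for the barrier in electronic energy above the reactant at its lowest located minimum at ωB97M-V/def2-TZVP//B3LYP-D3(BJ)/def2-SVP in the gas phase came out 0.2 kcal/mol too high, which counts as a hit.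

The structure at the top has a single imaginary frequency of 433i cm-1, and the path runs in one stage. Of the stretching of the two forming and breaking bonds in the imaginary mode, Si1-C3 makes up 70%.

Take the bond that has to go. The path opens with an Si1-C3 distance of 1.91 Å at the reactant end of the path. Next comes an Si1-C3 distance of 2.26 Å at the transition state. The forecast of 2.25 Å for Si1-C3 came out 0.01 Å too short, which counts as a hit.

Now the bond that has to form. The path closes with an Si1-O8 distance of 1.70 Å at the product end of the path. The structure at the top has an Si1-O8 distance of 1.97 Å at the transition state. The forecast of 1.95 Å for Si1-O8 came out 0.02 Å too short, which counts as a hit.

For the next question, by bond order is meant the Wiberg bond order in the IAO basis, by charge the IAO charge, at B3LYP-D3(BJ)/def2-SVP. How far have these bonds come by the top of the climb? The transition state shows Si1-O8 with a bond order of 0.42 at the transition state and Si1-C3 with a bond order of 0.39. Si1-O8 has made 55% of its change in bond order, and Si1-C3 has made 55% of its change in bond order. The bonds around C6 show C3-C6 with a bond order of 1.34 and C6-O8 with a bond order of 1.37. The pair that forms and breaks stands at a synchronicity of 1.00 at the transition state. The blind forecast that the transition state would be central holds: the saddle point is central.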